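Let us begin at the reactant end of the path, with the two partners as drawn: `ClC[C:3](CCl)=[O+:6][O-:7].CC(C)(C)[OH:5]>>CC(C)(C)[O:5][C:3](CCl)(CCl)[O:6][OH:7]`. On the left you have `[O-:7][O+:6]=[C:3](CCl)CCl`. Its carbon C3 carries two chloromethyl groups and a double bond to O6. O6 bears a positive formal charge and is joined to O7, which bears a negative one. The other partner is the alcohol `CC(C)(C)[OH:5]`, in which O5 is bonded to H5 and to a tert-butyl group.

As drawn, from left to right, this step is an addition of the O-H bond of a single water or alcohol molecule across a carbonyl oxide, computed in the gas phase.

Now read across to the right-hand side, where you find `CC(C)(C)[O:5][C:3](CCl)(CCl)[O:6][OH:7]`. Two bonds form, C3-O5 and O7-H5, and one breaks, O5-H5. C3-O6 drops to a single bond. The two formal charges are gone. C3 then carries four single bonds: to O5, to O6 and to the two carbons of its chloromethyl groups. O6 stays joined to O7, and O7 now holds the former H5.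

Three things stay open, and you get them on the way along the path: where the transition state lies, how high it stands, and whether the bonds change together or one after the other.

For what comes, the level is B3LYP-D3(BJ)/def2-SVP in the gas phase, the energies are given in electronic energy and a barrier is counted from the complex of the two partners, unless something else is named. Likewise, bond orders are Wiberg bond orders in the IAO basis and charges are IAO charges.

Keep your eye on C3, O5, O7 and H5: at 4% of the stretch of the path in which the bonds change, the electronic energy at B3LYP-D3(BJ)/def2-SVP in the gas phase is 6.4 kcal/mol above the complex of the two partners, with C3-O5 at 2.32 Å (bond order 0.11), O7-H5 at 1.76 Å (0.12), O5-H5 at 0.99 Å (0.76).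

Where, then, does the transition state lie? The transition state is reached at 41% of the stretch of the path in which the bonds change.

And how far have the three forming and breaking bonds come there? At the transition state the three forming and breaking bonds stand, on average, at 29% of their change in bond order; under 40% counts as early and over 60% as late, so it is early; the per cent of the stretch measures something else, the place on the way.

How high does the path stand at that point? In the calculation, the climb comes out as a barrier of 9.5 kcal/mol in electronic energy above the complex of the two partners at B3LYP-D3(BJ)/def2-SVP in the gas phase, and right beside it stands a barrier of 8.3 kcal/mol in electronic energy above the complex of the two partners at ωB97M-V/def2-TZVP//B3LYP-D3(BJ)/def2-SVP in the gas phase.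

Now the order of events. Do O7-H5 and O5-H5 change together or one after the other? Along the path O7-H5 and O5-H5 change together.

Where does each of the three bonds reach the middle of its change? C3-O5 is half changed at 49% of the stretch of the path in which the bonds change, O7-H5 is half changed at 48% of that stretch and O5-H5 is half changed at 49% of that stretch.

Now look again at O5 and H5: at 75% of the stretch of the path in which the bonds change, the electronic energy at B3LYP-D3(BJ)/def2-SVP in the gas phase is 11.0 kcal/mol below the complex of the two partners, with C3-O5 at 1.62 Å (bond order 0.81), O7-H5 at 0.99 Å (0.74), O5-H5 at 1.63 Å (0.13). The point at 75% of that stretch is not the path's end: its energy stands 15.2 kcal/mol above the minimum at the product end of the path. The calculation gives a reaction energy of -26.2 kcal/mol in electronic energy between the minima at the two ends of the path at B3LYP-D3(BJ)/def2-SVP in the gas phase.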